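What is the barrier of the step `COc1cc(cc2c1C(/C(N2)=C/c1ccc(cc1)[C:5]#[CH:9])=O)OC.c1([N:2]=[N+:3]=[N-:7])ccc(OC)cc1>>N1/C(=C\c2ccc(-[c:5]3[cH:9][n:7][n:3][n:2]3-c3ccc(cc3)OC)cc2)C(c2c1cc(OC)cc2OC)=O`, and how long are the two forming bonds C9-N7 and C5-N2 at the transition state?

The forecaster thought of an uncatalysed thermal reaction in which both new bonds would form in one step. It reasoned that the azide would have to bend strongly and that the alkyne would have to give up its linearity before much bonding was repaid. It judged that neither partner would be strongly activated. The methoxy group should make the azide only a slightly better donor, and the substituent on the alkyne should polarise it only mildly. The forecaster pictured the two large flat molecules as lying stacked against each other before reaction. It reasoned that much of this contact would be given up when the reacting ends aligned, and that this loss would add to the barrier.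

The two forming bonds were expected to differ. The forecaster reasoned that C5-N2 would join two aryl-bearing atoms, and that the two rings would repel each other because they could not both stay coplanar with the forming ring. It expected C9-N7 to advance further, since that contact would involve the open alkyne terminus and the open end of the azide. It argued that the aryl group would also favour C9-N7 by stabilising developing positive character at C5. It concluded that C9-N7 would be the shorter contact and that C5-N2 would be the longer.

As drawn, the step is a cycloaddition of an azide to a terminal alkyne that gives the 1,5-triazole. The origin of the energies and structures is OrbMol v2, which is a neural network potential. The potential was trained to match ωB97M-V with def2-TZVPD. A small network taught on like steps at the potential's target DFT level corrected both geometries and energies. Gas-phase electronic energy is meant, counted from the complex of both partners.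

Now the height of the step. The computation returns a barrier of 27.4 kcal/mol. The blind guess of 25.0 kcal/mol for the barrier turned out 2.4 kcal/mol too low. This step has an energy of reaction of -62.0 kcal/mol between the minima at either end. A single arrangement and conformer of the partners was followed, and a lower one is not ruled out.

In the product, N2 is bonded to C5 and N7 to C9, and N3 stands between N2 and N7 in the new triazole ring. That ring carries the anisyl ring on N2 and the substituted phenyl ring on C5, while C9 keeps its hydrogen. The product has C9-N7 at 1.36 Å at the end of the path and C5-N2 at 1.36 Å in the path's last minimum.

GFN2-xTB provided the Wiberg bond orders and the charges. The two new bonds appear as C9-N7 with a bond order of 0.32 in the transition structure and C5-N2 with a bond order of 0.21. Within the alkyne and the azide stand C9-C5 with a bond order of 2.52, N2-N3 with a bond order of 1.45 and N3-N7 with a bond order of 2.05.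

Now the distances between the reacting atoms. The optimised structure shows C9-N7 of length 2.07 Å at the saddle. The forecast of 2.02 Å for C9-N7 proved 0.05 Å too short. The other new bond appears as C5-N2 at 2.19 Å at the saddle point. The forecast of 2.25 Å for C5-N2 came out 0.06 Å too long.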